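`C1C[N+:8]([O-:9])=[CH:4]C1.C[C:6](C=O)=[CH2:7]>>C[C@@:6]1(C=O)[C@@H:4]2CCC[N:8]2[O:9][CH2:7]1`

`C1C[N+:8]([O-:9])=[CH:4]C1.C[C:6]([N+](=O)[O-])=[CH2:7]>>C[C@:6]1([N+](=O)[O-])[C@H:4]2CCC[N:8]2[O:9][CH2:7]1`

One class holds both reactions shown: taken from left to right as drawn, either one is a 1,3-dipolar cycloaddition of a nitrone to an alkene.

The formyl member and the nitro member share one left-hand partner, the nitrone: a ring of five atoms in which N8 carries O9 and a double bond to C4, with a formal positive charge on N8 and a formal negative charge on O9. The other left-hand partner in each member is an alkene whose C7 end is a methylene and whose C6 end bears a methyl group and the group that varies. The right-hand side of each member is a single molecule. It has two bonds that the left-hand side lacks: C4-C6 forms, and O9-C7 forms. C4-N8 drops to a single bond, C6-C7 drops to a single bond, and the formal charges on N8 and O9 are gone. The new ring has five atoms, C4, C6, C7, O9 and N8, and shares C4-N8 with the nitrone's ring. The one changed group is the formyl group in the formyl member and the nitro group in the nitro member. On both sides of each reaction it sits directly on C6, an atom whose bonds change.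

Both reaction energies are defined alike: the difference between the separate, relaxed molecules of the two sides, with the left-hand side subtracted; reaction energies are ranked with their signs, the more negative being the lower, and not ranked at 1.0 kcal/mol or less apart; neither the kind of energy nor the medium changes: each number is an electronic reaction energy in the gas phase; the structures of reactants and products were optimised once, at B3LYP-D3(BJ)/def2-SVP, and both levels use them.

At M06-2X/def2-TZVP, -24.4 kcal/mol is computed as the reaction energy of the formyl member, -29.9 kcal/mol as that of the nitro member; the difference comes to 5.5 kcal/mol, and the lower value belongs to the nitro member.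

At ωB97M-V/def2-TZVP the reaction energy of the formyl member is -25.9 kcal/mol and that of the nitro member -31.3 kcal/mol; the difference comes to 5.4 kcal/mol, and the lower value belongs to the nitro member.

Run the nitro member's reaction forwards and the formyl member's backwards, on paper: the energy of that exchange is the nitro member's reaction energy less the formyl member's.

The formyl member's reaction energy shifts by -1.5 kcal/mol between M06-2X/def2-TZVP and ωB97M-V/def2-TZVP; the nitro member's shifts by -1.4 kcal/mol; with its sign, the difference is -5.5 kcal/mol before and -5.4 kcal/mol after the change, 0.1 kcal/mol apart.

For 534 counted pairs from 643 reactions of the class, the median shift of a reaction energy is 1.7 kcal/mol in size, the median change of a difference 0.3 kcal/mol; eight in ten differences change by 0.6 kcal/mol or less; ranking is possible at M06-2X/def2-TZVP for 381 pairs: at ωB97M-V/def2-TZVP the ranking comes out the same in 357, opposite in none, too close to call in 24; the pairs counted for the class include this pair.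

If a pair is a new one of this class, the difference at M06-2X/def2-TZVP serves as the estimate at ωB97M-V/def2-TZVP, to within 0.6 kcal/mol eight times out of ten; in 357 of the 381 ranked pairs the lower member stays the same; for a single reaction energy the median shift is 1.7 kcal/mol: at least twice a difference's 0.3 kcal/mol; the 0.6 kcal/mol reflects how the differences scatter, not how accurate either level is.

The rule, applied to this pair, misses by 0.1 kcal/mol, within the 0.6 kcal/mol allowed; the nitro member stays the lower member, at M06-2X/def2-TZVP and at ωB97M-V/def2-TZVP.

How often such an estimate holds was counted on some computed cases of the class; for further cases it may hold less often.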